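`O=c1o[cH:8][cH:1][cH:4][cH:9]1.CO/[CH:7]=[CH:5]/[N+](=O)[O-]>>CO[C@@H:7]1[C@@H:8]2OC(=O)[C@@H:9]([CH:4]=[CH:1]2)[C@H:5]1[N+](=O)[O-]`

`O=c1o[cH:8][cH:1][cH:4][cH:9]1.CC/[CH:7]=[CH:5]/[N+](=O)[O-]>>CC[C@H:7]1[C@H:8]2OC(=O)[C@H:9]([CH:4]=[CH:1]2)[C@@H:5]1[N+](=O)[O-]`

As drawn, from left to right, either reaction is a Diels-Alder reaction of a 2-pyrone with an alkene.

Both reactions share one diene partner, the pyrone, a ring that holds a ring oxygen and a carbonyl carbon side by side. Its other ring carbons run C8, C1, C4, C9: C8 is bonded to the ring oxygen and C9 to the carbonyl carbon. The alkene partner in both has a carbon-carbon double bond between C5 and C7, and C5 carries a nitro group. Two bonds form, the same two in both reactions: C9-C5 and C8-C7. No bond breaks as drawn. C5-C7 drops to a single bond, as do C1-C8 and C9-C4, and C4-C1 rises to a double bond. The one group that is changed stands on C7, an atom that gains a bond: the methoxy member has a methoxy group there, bonded through its oxygen, and the ethyl member has an ethyl group, bonded through its methylene carbon. Each product is a bridged bicycle built on a carbocycle. That carbocycle holds the C4-C1 double bond, and a lactone unit spans C8 and C9; the nitro group stays on C5 and the changed group on C7.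

The geometries come from B3LYP-D3(BJ)/def2-SVP for both kinds of energy, the harmonic frequencies from the same level; every barrier below is computed at B3LYP-D3(BJ)/def2-SVP in the gas phase; at 1.0 kcal/mol or less a gap counts as too close to call; either member's barrier starts from the separated molecules; to get the zero-point-corrected energy, the harmonic vibrations' zero-point energy is added to the electronic energy.

The methoxy member comes to a barrier of 19.2 kcal/mol in electronic energy, the ethyl member to one of 14.1 kcal/mol; the gap is 5.1 kcal/mol, and the lower barrier is the ethyl member's.

In the zero-point-corrected energy, the methoxy member has a barrier of 20.5 kcal/mol and the ethyl member one of 15.6 kcal/mol; the ethyl member's is the lower by 4.9 kcal/mol.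

The change from electronic energy to the zero-point-corrected energy moves the methoxy member's barrier by +1.3 kcal/mol and the ethyl member's by +1.5 kcal/mol; with its sign, as the ethyl member's barrier less the methoxy member's, the gap reads -5.1 kcal/mol and then -4.9 kcal/mol: a move of 0.2 kcal/mol.

For the 178 pairs counted in this class, which 125 reactions make up, the same change of the kind of energy moves a barrier by 1.5 kcal/mol in the median and a pair's gap by 0.1 kcal/mol, sizes without sign; eight of ten gaps move by 0.2 kcal/mol or less; counted over the 128 pairs whose gap is called in electronic energy: the same order in the zero-point-corrected energy in 126, the other order in none, too close to call in 2; this pair is among those counted.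

Turning to a further pair of the class, the gap in the zero-point-corrected energy is estimated as the gap in electronic energy, plus or minus 0.2 kcal/mol in eight cases of ten; the barriers themselves move at least twice as far: 1.5 kcal/mol in the median against 0.1 kcal/mol; none of these numbers says how accurate the harmonic treatment is.

This pair's gap moves by 0.2 kcal/mol, within the 0.2 kcal/mol that eight of ten keep; and the order stands: the lower barrier is the ethyl member's in electronic energy and in the zero-point-corrected energy.

How often such an estimate holds was counted on some computed cases of the class; for further cases it may hold less often.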